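Start with what sits at the reacting atoms, and read it off the drawing: `N#CC[C:5](CC#N)=[C:2]=O.C[C:4]#[CH:8]>>C[C:4]1=[CH:8][C:2](=O)[C:5]1(CC#N)CC#N`. As drawn, from left to right, this step is a [2+2] cycloaddition of a ketene with an alkyne to a cyclobutenone. What do you see on the left? There are two molecules. In the ketene `N#CC[C:5](=[C:2]=O)CC#N`, C5 is the end that bears two cyanomethyl groups, each a methylene carrying a cyano group, and C2 is the carbon that bears the oxygen. In the alkyne `[CH:8]#[C:4]C`, C4 bears a methyl group and C8 is the terminal carbon, bearing a hydrogen. And on the right? There is one molecule, `C[C:4]1=[CH:8][C:2](=O)[C:5]1(CC#N)CC#N`, a cyclobutenone with a four-membered ring. Which end of the alkyne meets which end of the ketene? C5-C4 forms, a new bond from the carbon with the cyanomethyl groups to the methyl-bearing carbon. C2-C8 forms in the same step, a new bond from the oxygen-bearing carbon to the hydrogen-bearing carbon. And what is gone? As drawn, no bond breaks outright. C5-C2 drops to a single bond, and C8-C4, a triple bond on the left, is a double bond on the right. On the product side, C5 has four single bonds to carbon. Both reaction energies are differences between the separate, relaxed molecules of the two sides, product side less reactant side; the class is one in which two molecules become one; the geometries, the harmonic frequencies and the energies all come from one level, B3LYP-D3(BJ)/def2-SVP in the gas phase. A correction of +3.8 kcal/mol leads from this step's reaction energy of -50.2 kcal/mol in electronic energy to -46.4 kcal/mol with zero-point energy. Every vibration keeps some energy even at absolute zero, its zero-point energy; two molecules end as one, so free motion has turned into further vibrations, and the product side holds more zero-point energy. Over 22,029 computed steps of every class in which two molecules become one (up to 28 non-hydrogen atoms), the median correction is +4.5 kcal/mol, four in five from +3.4 kcal/mol to +5.6 kcal/mol; for a step whose class is not counted, that gives: electronic reaction energy plus 4.5 kcal/mol, margin 1.1 kcal/mol. That margin comes from the classes counted, most of them cycloadditions, and holds less often outside them. Counting this class alone, 76 steps give a median correction of +4.0 kcal/mol, four in five between +3.5 kcal/mol and +5.2 kcal/mol; this step's own correction lies inside that range. The reaction energy with zero-point energy of a further step of this class is estimated by its electronic reaction energy plus 4.0 kcal/mol, the margin being 1.2 kcal/mol, that range's farthest reach from its median; such a margin covers the correction alone and says nothing of how accurate either reaction energy is. For this step the count of molecules alone leads to -45.7 kcal/mol, the calculation to -46.4 kcal/mol: a gap of 0.7 kcal/mol, inside the count's margin of 1.1 kcal/mol. The class's rule, worked likewise: -50.2 kcal/mol plus 4.0 kcal/mol gives -46.2 kcal/mol, 0.2 kcal/mol from the computed -46.4 kcal/mol, inside the class's margin of 1.2 kcal/mol; on this step the class's rule is the closer of the two.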